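`CCC(=O)c1cccc([C:4]#[N+:3][S-:7])c1.Br[C:9]#[CH:1]>>CCC(=O)c1cccc(-[c:4]2[n:3][s:7][c:9](Br)[cH:1]2)c1`

`O=C(c1cccc([C:4]#[N+:3][S-:7])c1)C(F)(F)F.Br[C:9]#[CH:1]>>O=C(c1cccc(-[c:4]2[n:3][s:7][c:9](Br)[cH:1]2)c1)C(F)(F)F`

The pair shown is made of two reactions of a single class: from left to right as drawn, a 1,3-dipolar cycloaddition of a nitrile sulfide to an alkyne each time.

The single change between the two reactions lies in the acyl group on the benzene ring: the propanoyl member carries a propanoyl group there, and the trifluoroacetyl member carries a trifluoroacetyl group, with a trifluoromethyl group in place of the ethyl group on the carbonyl carbon. In each member, the left-hand side holds two molecules. One is the aryl nitrile sulfide, in which C4 is triply bonded to N3, N3 bears a positive formal charge, and S7, bonded to N3, bears a negative one. The other is bromoethyne, in which a triple bond joins C9, bearing the bromine, to C1, bearing the hydrogen. The right-hand side holds one molecule, with a five-membered ring of C4, N3, S7, C9 and C1. For both members, two bonds are new on the right-hand side: C4-C1 and S7-C9. The triple bonds C4-N3 and C1-C9 are gone, and each of these atom pairs is now joined by a ring bond. The formal charges on N3 and S7 are gone as well. On both sides of each reaction, the acyl group is bonded to a ring carbon of the benzene ring, and one ring carbon separates that position from the ring carbon bearing C4. The group thus stands beyond the atoms next to C4.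

The four numbers rest on the structures optimised in the gas phase; the reaction energies compared are electronic ones, from the single level B3LYP-D3(BJ)/def2-SVP; one definition serves both members: right-hand side less left-hand side, taken between the separate, relaxed molecules of the two sides; reaction energies are ranked with their signs, the more negative being the lower, and not ranked at 1.0 kcal/mol or less apart. In the gas phase the propanoyl member shows a reaction energy of -85.3 kcal/mol, the trifluoroacetyl member one of -86.4 kcal/mol; the trifluoroacetyl member's reaction energy is the lower of the two, by 1.1 kcal/mol. The reaction energies in a conductor-like polarizable continuum model of acetonitrile are -81.6 kcal/mol (the propanoyl member) and -82.5 kcal/mol (the trifluoroacetyl member): a difference of 0.9 kcal/mol, too close to call. The trifluoroacetyl member's reaction energy less the propanoyl member's equals the energy of an exchange on paper, in which the trifluoroacetyl member's reaction runs forwards and the propanoyl member's backwards. From the gas phase to the conductor-like model of acetonitrile, +3.7 kcal/mol is the shift of the propanoyl member's reaction energy and +3.9 kcal/mol that of the trifluoroacetyl member's; the difference between the two changes by 0.2 kcal/mol, from -1.1 kcal/mol to -0.9 kcal/mol. In this class, where 363 pairs of 281 reactions are counted, 0.4 kcal/mol is the median size of a difference's change, 3.5 kcal/mol that of a reaction energy's shift; in eight pairs out of ten the change is 1.0 kcal/mol or less; a lower member is named in the gas phase in 186 pairs; in the conductor-like model of acetonitrile that member stays lower in 168, gives way in 6, and the call is too close in 12; this pair was itself counted. If a further pair from the class is to be judged, take the difference as it stands in the gas phase and use that value in the conductor-like model of acetonitrile: eight pairs out of ten stay within 1.0 kcal/mol; of the 186 ranked pairs the ranking survives in 168; for a single reaction energy the median shift is 3.5 kcal/mol, two times the difference's 0.4 kcal/mol or more; the counts compare one setting with the other and give no verdict on the continuum model. Carried over unchanged, this pair's difference would be off by 0.2 kcal/mol, within the 1.0 kcal/mol allowed; the trifluoroacetyl member lies lower in the gas phase, while in the conductor-like model of acetonitrile no lower member can be named.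

How often such an estimate holds was counted on some computed cases of the class; for further cases it may hold less often.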